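`[CH:5]1(CCN(CC1)c1ccc(C(=O)C)cc1)[CH2:1][C:2](=[O:7])[NH:3][c:4]1oc2c(n1)ccc(C)c2`

Start with the rings. A benzene ring carries an acetyl group, and at its opposite carbon it is joined to the nitrogen of a piperidine. C5 of that piperidine, across the ring from its nitrogen, holds C1, and C1 leads to the amide carbon C2. C2 bears O7 and is bonded to N3, and N3 holds H3 and C4, the benzoxazole carbon between the ring oxygen and the ring nitrogen; a methyl group sits on the benzene part of the benzoxazole.

Here is the drawing: `[CH:5]1(CCN(CC1)c1ccc(C(=O)C)cc1)[CH2:1][C:2](=[O:7])[NH:3][c:4]1oc2c(n1)ccc(C)c2`

What moves? Read it off the labels: the moving part is the bond C2-N3.

What happens here is a rotation about the bond from carbon to nitrogen in an N-aryl amide.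

Where do the numbers come from?

The geometries and energies rest on OrbMol v2 (a neural network potential).

A forecaster saw only the drawing and the motion. The forecaster reasoned that the bond began with partial double-bond character, as the nitrogen lone pair fed the carbonyl, and that twisting broke this overlap, so the barrier mainly measured lost amide resonance. C4, flanked by ring oxygen and ring nitrogen, was judged electron-poor and a strong rival for that lone pair, which left the amide resonance at the start weaker than in an ordinary anilide. At the saddle point the freed lone pair was thought to conjugate fully with the ring, stabilising the twisted geometry and trimming the barrier further. Some electrostatic strain between O7 and the ring heteroatoms was also expected to ease on twisting. The methylene side chain with its piperidine was held to add little, and the acetylphenyl end was called a spectator. The forecaster settled on a barrier below that of typical anilides, with the axis stretching toward a single-bond length and the nitrogen slightly pyramidal.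

What did the calculation find?

The scale is gas-phase electronic energy, from the starting minimum.

The calculation gives a 10.6 kcal/mol barrier.

The path started from a single starting conformer.

And the two ends? End minus start comes to 0.0 kcal/mol, and the two count as level. What separates them? C4 and H3 trade places: C4 is on the side of O7 at the outset, H3 at the finish. The torsion angle O7-C2-N3-H3 passes from about 170° at the outset to 71° at the top and to about 5° at the finish, and the torsion angle O7-C2-N3-C4 is about 5° at the outset, -60° at the top and about 180° at the finish. At the top C4 and H3 straddle the carbonyl plane and lean toward O7.

How does the axis respond? C2-N3 is 1.39 Å at the outset, 1.46 Å at the top and 1.39 Å at the finish. And the nitrogen? The angle sum at N3 goes from 359° at the outset to about 340° at the top and to 360° at the finish.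

What else moves? C1-C2 turns as well on the way, and a turn about N3-C4 comes with the motion. At the top the torsion angle C5-C1-C2-O7 comes to 5°; it is about 10° at the outset and about 65° at the finish. C2-C1 passes from 1.52 Å at the outset to 1.50 Å at the top and to 1.51 Å at the finish.

Is this the only route?

Just one of the two paths over the top was calculated.

What lies behind the calculation?

The potential aims to copy ωB97M-V in def2-TZVPD.

How did the forecast fare? On the barrier the forecaster named 13.0 kcal/mol, which is 2.4 kcal/mol too high. The guess of 1.44 Å for the axis at the transition state turned out 0.02 Å too short.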